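Two bonds have to be made in `[CH:1]#[N+:3][NH-:9].Fc1ccc([C:6]#[CH:4])cc1>>Fc1ccc(-[c:6]2[cH:1][n:3][nH:9][cH:4]2)cc1`: C1-C6 and N9-C4. The step drawn here, read from left to right, is a 1,3-dipolar cycloaddition of a nitrile imine to an alkyne.

What does the nitrile imine bring to the step? It is a chain of three atoms. C1 carries one hydrogen and is triple-bonded to N3, which bears the positive formal charge. N3 is single-bonded to N9, which carries one hydrogen and the negative formal charge.

What does the alkyne bring? C4 is its terminal carbon and carries one hydrogen. C6, triple-bonded to C4, carries a phenyl ring with fluorine para to the alkyne.

What is the product? It is a pyrazole, a ring of five atoms running C6, C1, N3, N9, C4 and back to C6, with the fluorophenyl group on C6.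

What becomes of the two triple bonds? C1-N3 and C6-C4, triple in the reactants, are double in a Kekulé drawing of the pyrazole.

Each barrier stands above the separated molecules; barriers are told in electronic energy, at B3LYP-D3(BJ)/def2-SVP; the structures are the gas-phase ones throughout, and a solvent model is laid on them in single-point calculations. This step's barrier is 7.4 kcal/mol in the gas phase and 9.7 kcal/mol in a conductor-like polarizable continuum model of acetonitrile: the change of medium shifts the barrier by +2.3 kcal/mol. With 341 steps of this class counted, this change of medium moves the barrier by +2.1 kcal/mol in the median; +1.3 kcal/mol to +3.1 kcal/mol covers eight of ten steps; this step is one of the counted; it lies within that span. Should a further step of the class come up, its barrier in the gas phase plus 2.1 kcal/mol stands for the one in the conductor-like model of acetonitrile; the margin that goes with the estimate is 1.0 kcal/mol, the span's greatest distance from the median; the margin tells how well the one medium's barrier can stand in for the other's, nothing on the continuum model's accuracy. Carried out on this step, the rule gives 7.4 kcal/mol plus 2.1 kcal/mol, that is 9.5 kcal/mol, beside 9.7 kcal/mol computed in the conductor-like model of acetonitrile, and that leaves 0.2 kcal/mol, inside the margin; with nothing added the gap would be 2.3 kcal/mol.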